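The job in `[CH:7]#[N+:3][O-:8].C[C:1](C)=[CH:9]Cl>>C[C:1]1(C)[CH:7]=[N:3][O:8][C@@H:9]1Cl` is to make two bonds, C7-C1 and O8-C9, and the drawing breaks none outright. As drawn, from left to right, this step is a 1,3-dipolar cycloaddition of a nitrile oxide to an alkene. The nitrile oxide is a chain of C7, N3 and O8, with one hydrogen on C7, a formal plus charge on N3 and a formal minus charge on O8. In the alkene, C1 carries two methyl groups, and C9 carries a chlorine and a hydrogen. C7-N3, drawn triple in the nitrile oxide, is a double bond in the product, and C1-C9 drops to a single bond. The product is a five-membered ring running C1, C7, N3, O8, C9, with both formal charges gone. C9, bearing chlorine, hydrogen, O8 and C1, is a stereocentre, drawn as one mirror form.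

A barrier is counted from the separated molecules; barriers are told in electronic energy, at B3LYP-D3(BJ)/def2-SVP; no structure was relaxed in a solvent model: each such model acts on the gas-phase geometries as they are. The barrier of this step is 14.7 kcal/mol in the gas phase, 15.4 kcal/mol in a conductor-like polarizable continuum model of toluene: a change of +0.7 kcal/mol. Across the 1,540 steps counted in this class, the shift of the barrier has +0.9 kcal/mol as its median and +0.5 kcal/mol to +1.5 kcal/mol as the span of eight in ten; this step is one of the counted; it lies within that span. When a further step of the class is taken up, to get the barrier in the conductor-like model of toluene, add 0.9 kcal/mol to the one in the gas phase, the margin being 0.6 kcal/mol, the span's greatest distance from the median; the margin takes up the spread of the shift: how near a continuum model comes to a real solvent is another matter; the margin of this class is larger than half of its median shift (0.6 kcal/mol against 0.9 kcal/mol): in eight of ten counted steps the barrier shifts the same way, by +0.5 kcal/mol at one end and +1.5 kcal/mol at the other. On the present step 14.7 kcal/mol plus 0.9 kcal/mol comes out at 15.6 kcal/mol; the calculation in the conductor-like model of toluene gives 15.4 kcal/mol, and that leaves 0.2 kcal/mol, inside the margin; without the 0.9 kcal/mol of the rule the gap is 0.7 kcal/mol.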